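Question: describe what happens along the path of the reaction drawn below, from the reactant end to the product end, and name the bonds that change.

Answer: at the reactant end every bond stands as drawn on the left of this scheme: `C=C/[CH:8]=[N+:3](\C)[CH2-:6].CO[C:1]#[C:4]C>>C=C[C@@H:8]1[N:3](C)[CH2:6][C:1](OC)=[C:4]1C`. The left side holds two molecules. In the first, C8 carries a vinyl group and a hydrogen and is joined by a double bond to N3. N3 bears a methyl group and the positive formal charge, and its third neighbour is C6, a methylene end with the negative formal charge. In the second molecule, C1 and C4 are joined by a triple bond; C1 bears a methoxy group and C4 a methyl group. The step drawn here, read from left to right, is a 1,3-dipolar cycloaddition of an azomethine ylide to an alkyne.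

On the right side, two new bonds are drawn, C8-C4 and C6-C1, and a ring of five atoms closes: N3, C6, C1, C4 and C8. C8-N3 drops to a single bond. C4-C1, a triple bond on the left, is a double bond on the right. The product carries no formal charge. C8 keeps its vinyl group and is now a stereocentre, C1 keeps its methoxy group, and C4 keeps its methyl group. The drawing leaves open how the energy runs along the path and how the bonds change in relation to each other.

The level here is B3LYP-D3(BJ)/def2-SVP in the gas phase and the kind of energy electronic energy, save where another is named; a barrier is measured from the complex of the two partners. By bond order is meant the Wiberg bond order in the IAO basis.

Where does the transition state lie? 21% of the stretch of the path in which the bonds change lies before the transition state. The bonds to look at are C8-C4 and C6-C1: once 21% of the stretch of the path in which the bonds change lies behind, the electronic energy at B3LYP-D3(BJ)/def2-SVP in the gas phase has come to 6.3 kcal/mol above the complex of the two partners; C8-C4 measures 2.79 Å (bond order 0.12), C6-C1 measures 2.34 Å (0.21).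

How high is the barrier? The calculation gives a barrier of 6.3 kcal/mol at B3LYP-D3(BJ)/def2-SVP in the gas phase, in electronic energy, above the complex of the two partners. Beside it stands a barrier of 6.6 kcal/mol at ωB97M-V/def2-TZVP//B3LYP-D3(BJ)/def2-SVP in the gas phase, in electronic energy, above the complex of the two partners.

How far have the two forming bonds come at the transition state? At the transition state the two forming bonds stand, on average, at 16% of their change in bond order; under 40% counts as early and over 60% as late, so it is early; the per cent of the stretch measures something else, the place on the way.

Do the two new bonds change together or one after the other? Along the path C6-C1 changes before C8-C4. In numbers, C6-C1 has made half of its change by 38% of the stretch of the path in which the bonds change, and C8-C4 has made half of its change by 60% of that stretch. The path has a single stage.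

C8-C4 and C6-C1 are again the bonds to look at: once 74% of the stretch of the path in which the bonds change lies behind, the electronic energy at B3LYP-D3(BJ)/def2-SVP in the gas phase has come to 29.4 kcal/mol below the complex of the two partners; C8-C4 measures 2.12 Å (bond order 0.65), C6-C1 measures 1.57 Å (0.92). From the point at 74% of that stretch the energy has 44.9 kcal/mol yet to fall to the minimum at the product end of the path. The step has a reaction energy of -74.3 kcal/mol at B3LYP-D3(BJ)/def2-SVP in the gas phase, in electronic energy, between the minima at the two ends of the path.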